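The bonds to be made and broken in `C[S@:3]([CH2:6][CH3:1])=[N:4]S(=O)(=O)CC#N>>[CH2:1]=[CH2:6].C[S:3][NH:4]S(=O)(=O)CC#N` are H1-N4, which forms, and H1-C1 and C6-S3, which break. As drawn, from left to right, this step is a syn elimination of a sulfilimine over five centres, the nitrogen taking the beta hydrogen, giving an alkene and a sulfenamide. The reactant is one neutral molecule, drawn with no formal charges and with a defined configuration at S3. This sulfur atom carries a methyl group, an ethyl group bound through C6, and N4, which is drawn with a double bond to S3. The ethyl group ends in C1, the carbon that bears H1 and stands beta to S3. N4 bears a sulfonyl group, whose sulfur carries two oxygen atoms and a methylene group with a cyano group on it. The reacting atoms form an open chain as drawn: H1 on C1, C1 on C6, C6 on S3, S3 on N4. C1-C6 rises to a double bond, and this pair of carbons leaves as ethene. In the sulfenamide, N4 bears the former H1, and S3 bears the methyl group and a single bond to N4. The class here is one where one molecule passes through the saddle point; the barriers stand above the reactant at its lowest located minimum, and B3LYP-D3(BJ)/def2-SVP, gas phase, supplied energies, geometries and harmonic frequencies. The zero-point energy is the vibrational energy left at absolute zero; the saddle point's share less the starting point's is added to the electronic barrier. A correction of -3.9 kcal/mol leads from this step's barrier of 23.7 kcal/mol in electronic energy to 19.8 kcal/mol with zero-point energy. The class is counted over 95 steps: their median correction is -3.7 kcal/mol, and four in five of them fall between -3.9 kcal/mol and -3.5 kcal/mol; the step told here lies at the lower end of that range. On a further step of the class take 3.7 kcal/mol off the electronic barrier and keep a margin of 0.2 kcal/mol: that held in at least four of five counted steps. Here: 23.7 kcal/mol less 3.7 kcal/mol leaves 20.0 kcal/mol, against 19.8 kcal/mol computed: 0.2 kcal/mol apart, inside the margin. This step's electronic barrier is better taken from ωB97M-V/def2-TZVP, which on the same geometries gives 35.8 kcal/mol.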